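Which groups sit on or next to the reacting atoms in `Br[C:2]#[N+:1][O-:9].C=CCOC(=O)[CH:7]=[CH2:6]>>C=CCOC(=O)[C@@H:7]1[O:9][N:1]=[C:2](Br)[CH2:6]1`? The step drawn here, read from left to right, is a 1,3-dipolar cycloaddition of a nitrile oxide to an alkene.

In `Br[C:2]#[N+:1][O-:9]`, bromine sits on C2, and C2 is joined by a triple bond to N1. N1 carries the formal positive charge. O9, its other neighbour, carries the formal negative charge.

The partner `C=CCOC(=O)[CH:7]=[CH2:6]` is the allyl ester of acrylic acid. Its reacting double bond is C6-C7. C6 is a methylene end with nothing on it but two hydrogens, while C7 carries one hydrogen and the carbonyl carbon of the ester group. Beyond the ester oxygen lies an allyl group with a second carbon-carbon double bond, and that double bond stands unchanged in the product.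

Which bonds change between these atoms? Two bonds form. C2-C6 forms, joining the bromine-bearing carbon to the methylene end. O9-C7 forms, joining the oxygen to the carbon that bears the ester group. C6-C7 drops to a single bond, and C2-N1 drops from a triple to a double bond. The two formal charges are gone from the drawn product.

What is new in the product, `C=CCOC(=O)[C@@H:7]1[O:9][N:1]=[C:2](Br)[CH2:6]1`? It holds a new ring of five atoms, closed by those two new bonds. C2 still bears the bromine, C6 is now a ring methylene, and C7 bears a hydrogen, the ester group and O9. C7 is a stereocentre, drawn with one configuration.

How do the reacting atoms stand at the saddle point? There C2, N1, O9, C7 and C6 form a ring of five atoms.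

Both barriers are electronic energies in the gas phase, counted from the complex of the two partners, on geometries from B3LYP-D3(BJ)/def2-SVP. Counted from the separated molecules this step's barrier at B3LYP-D3(BJ)/def2-SVP is 1.9 kcal/mol: the two first bind to a complex 7.8 kcal/mol below them, and it is from that complex that the climb to the saddle point starts; so the barriers here count from it. Keep basis-set superposition in mind: with a double-zeta basis, partners that sit close use each other's basis functions, so the complex and the saddle point both come out a few kcal/mol too low relative to the separated molecules.

At B3LYP-D3(BJ)/def2-SVP this step's barrier is 9.7 kcal/mol, at B3LYP-D3(BJ)/def2-TZVP 10.1 kcal/mol: a move by +0.4 kcal/mol. Among the 1,474 steps of its class computed alike the median move is +0.7 kcal/mol; between +0.1 kcal/mol and +1.2 kcal/mol lie eight of ten: this step lies inside that span. In eight of ten or more of these steps the class's median, added to the barrier at B3LYP-D3(BJ)/def2-SVP, gave the barrier at B3LYP-D3(BJ)/def2-TZVP to within 0.6 kcal/mol: on a next step of the class computed alike allow for that much. For this step too the sum came within the allowance: 10.4 kcal/mol, 0.3 kcal/mol from its barrier at B3LYP-D3(BJ)/def2-TZVP; taken as it is, the barrier at B3LYP-D3(BJ)/def2-SVP misses that at B3LYP-D3(BJ)/def2-TZVP by 0.4 kcal/mol; this step is one of the 1,474 steps counted.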